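In `C[c:4]1[n:6][cH:8][cH:3][n:10][n:9]1.CN(C)C(=O)[CH:11]=[CH2:5]>>CN(C)C(=O)[C@@H:11]1[C@:4]2(C)[N:6]=[CH:8][C@@H:3]([N:10]=[N:9]2)[CH2:5]1`, a methyl group sits on C4 of the azine and a hydrogen on C3, while the alkene carries a dimethylamide group on C11 and two hydrogens on C5. As drawn, from left to right, this step is a Diels-Alder reaction of an azine with an alkene or allene. The azine, `C[c:4]1[n:6][cH:8][cH:3][n:10][n:9]1`, is a six-membered ring of three nitrogen atoms and three carbon atoms. The alkene is `[CH2:5]=[CH:11]C(=O)N(C)C`, and the one molecule on the product side is the bicyclic `CN(C)C(=O)[C@H:11]1[CH2:5][C@H:3]2[CH:8]=[N:6][C@:4]1(C)[N:9]=[N:10]2`. Two bonds form: C4-C11 joins the methyl-bearing ring carbon to the amide-bearing alkene carbon, and C3-C5 joins the ring carbon bearing hydrogen to the methylene end. C4 and C3 become the two bridgeheads of the product, linked by three bridges of two atoms each: N6 and C8, N9 and N10, C11 and C5. The double bond of the alkene is gone, as C11-C5 drops to a single bond. In the former azine ring, C4-N6, C4-N9, N10-C3 and C8-C3 drop to single bonds, whereas N6-C8 and N9-N10 rise to double bonds. The new bond C4-C11 places the methyl group and the dimethylamide group on neighbouring carbons, and the product is drawn with defined configuration at C4, C3 and C11. Everything here is at B3LYP-D3(BJ)/def2-SVP in the gas phase, the geometries and harmonic frequencies too; each reaction energy is the difference between the separate, relaxed molecules of the two sides: what the product side has, less what the reactant side has; the class is one in which two molecules become one; 298.15 K, every species an ideal gas at 1 atm. This step's reaction energy is -14.5 kcal/mol in electronic energy and 5.7 kcal/mol in free energy: a correction of +20.2 kcal/mol. By itself the entropy term is +17.1 kcal/mol: of two molecules' translation and rotation only one molecule's is left in the product; the rest of the correction, +3.1 kcal/mol, is zero-point energy and thermal enthalpy. Over all 22,021 computed steps in which two molecules become one, whatever their class, none larger than 28 non-hydrogen atoms, the middle one of the corrections is +18.1 kcal/mol; four in five stay between +16.1 kcal/mol and +19.7 kcal/mol; a step of an unknown class can go by this: add 18.1 kcal/mol to its electronic reaction energy, give or take 2.0 kcal/mol. The margin is too narrow for some kinds of joining, though, whose correction is only about 15 kcal/mol. Set apart as this class, 586 counted steps show a median correction of +18.7 kcal/mol, with +17.4 kcal/mol to +20.2 kcal/mol for four in five; this step's own correction lies at the upper end of that range. The reaction energy in free energy of a further step of this class is estimated by its electronic reaction energy plus 18.7 kcal/mol, the margin being 1.5 kcal/mol, that range's farthest reach from its median; it is the correction's spread that the margin measures: how accurate the reaction energy is at this level is another matter. Here the rule by the count of molecules yields 3.6 kcal/mol and the calculation 5.7 kcal/mol: a gap of 2.1 kcal/mol, outside that rule's margin of 2.0 kcal/mol. The class's rule, worked likewise: -14.5 kcal/mol plus 18.7 kcal/mol gives 4.2 kcal/mol, 1.5 kcal/mol from the computed 5.7 kcal/mol, inside the class's margin of 1.5 kcal/mol; the nearer estimate is the class's.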